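Let us begin at the board with what sits on the reacting atoms, and here is the whole step as drawn: `c1coc(/[CH:5]=[CH:6]/[CH:1]=[CH:7]/COC[CH:4]=[CH2:8])c1>>c1coc([C@@H:5]2[CH2:8][C@H:4]3COC[C@@H:7]3[CH:1]=[CH:6]2)c1`. C5 carries a furan ring, attached through the ring carbon next to the ring oxygen. C5 is double-bonded to C6, C6 is singly bonded to C1, and C1 is double-bonded to C7. C6 and C1 carry only hydrogen. C7 carries a chain of three atoms, a methylene group, the ether oxygen and a second methylene group, and that chain ends at C4. C4 is double-bonded to C8, a methylene end.

As drawn, from left to right, this step is an intramolecular Diels-Alder reaction.

Two bonds form: C7-C4 and C5-C8. C4-C8 drops to a single bond, C7-C1 drops to a single bond, C6-C5 drops to a single bond, and C1-C6 rises to a double bond. The product as drawn has a six-membered carbocycle fused to a five-membered ring that holds the ether oxygen. The furan ring stays on the carbocycle as a substituent.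

The saddle point and the minima on both sides were optimised at B3LYP-D3(BJ)/def2-SVP, and at the saddle point the ring fusion is trans. Every other level we use here is a single point on those structures. So we have some questions on the board. How high is the barrier at each level? And what reaction energy does each level give?

We need a convention before any energy: energies are given in electronic energy at B3LYP-D3(BJ)/def2-SVP in the gas phase, unless something else is named, and a barrier is counted from the reactant at its lowest located minimum. For this step the calculation finds a barrier of 23.7 kcal/mol in electronic energy above the reactant at its lowest located minimum at B3LYP-D3(BJ)/def2-SVP in the gas phase. The first single point on these structures brings a barrier of 25.5 kcal/mol in electronic energy above the reactant at its lowest located minimum at M06-2X/6-31G(d)//B3LYP-D3(BJ)/def2-SVP in the gas phase. The second single point brings a barrier of 21.7 kcal/mol in electronic energy above the reactant at its lowest located minimum at PBE0-D3(BJ)/def2-TZVP//B3LYP-D3(BJ)/def2-SVP in the gas phase. The third brings a barrier of 26.9 kcal/mol in electronic energy above the reactant at its lowest located minimum at ωB97M-V/def2-TZVP//B3LYP-D3(BJ)/def2-SVP in the gas phase.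

Now we turn to the two ends of the step, reactant and product. On the optimised structures we have a -25.7 kcal/mol reaction energy in electronic energy between the separate, relaxed molecules of the two sides at B3LYP-D3(BJ)/def2-SVP in the gas phase. The first single point has a -32.7 kcal/mol reaction energy in electronic energy between the separate, relaxed molecules of the two sides at M06-2X/6-31G(d)//B3LYP-D3(BJ)/def2-SVP in the gas phase. The second has a -32.9 kcal/mol reaction energy in electronic energy between the separate, relaxed molecules of the two sides at PBE0-D3(BJ)/def2-TZVP//B3LYP-D3(BJ)/def2-SVP in the gas phase. The third has a -32.7 kcal/mol reaction energy in electronic energy between the separate, relaxed molecules of the two sides at ωB97M-V/def2-TZVP//B3LYP-D3(BJ)/def2-SVP in the gas phase.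

Back to the barrier, and we take each single point against the level of the geometry, in the order we used. For the first, in electronic energy in the gas phase, the change from B3LYP-D3(BJ)/def2-SVP to M06-2X/6-31G(d)//B3LYP-D3(BJ)/def2-SVP raises the barrier, counted from the reactant at its lowest located minimum, by 1.8 kcal/mol. For the second, in electronic energy in the gas phase, the change from B3LYP-D3(BJ)/def2-SVP to PBE0-D3(BJ)/def2-TZVP//B3LYP-D3(BJ)/def2-SVP lowers the barrier, counted from the reactant at its lowest located minimum, by 2.0 kcal/mol. For the third, in electronic energy in the gas phase, the change from B3LYP-D3(BJ)/def2-SVP to ωB97M-V/def2-TZVP//B3LYP-D3(BJ)/def2-SVP raises the barrier, counted from the reactant at its lowest located minimum, by 3.2 kcal/mol.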